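For the step `CC(C)C=[C:3]=[O:7].O=[C:4]=[CH:6]C(F)(F)F>>CC(C)/C=[C:3]1/[O:7][C:4](=O)[C@@H:6]1C(F)(F)F`, how far along its path does the saddle point lie, how does that go with the reaction energy, and does this step go with its class?

Two bonds have to be made: C6-C3 forms and C4-O7 forms. Two double bonds have to be given up in part: C6-C4 drops to a single bond and C3-O7 drops to a single bond.

As drawn, from left to right, this step is a [2+2] cycloaddition of two ketenes to a 4-alkylidene beta-lactone (the diketene type).

One ketene, `CC(C)C=[C:3]=[O:7]`, has C3 as the central carbon of its cumulated chain. C3 is doubly bonded to O7 on one side and, on the other, to a carbon that bears one hydrogen and an isopropyl group. The isopropyl group therefore stands one atom away from C3. The other ketene, `O=[C:4]=[CH:6]C(F)(F)F`, has C4 as its central carbon. C4 is doubly bonded to an oxygen atom that carries no label and to C6. C6 bears one hydrogen and a trifluoromethyl group, so this group sits directly on a reacting carbon.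

Each new bond joins one ketene to the other. C6-C3 joins the carbon that bears the trifluoromethyl group to the central carbon of the isopropyl ketene. C4-O7 joins the central carbon of the trifluoromethyl ketene to the oxygen of the isopropyl ketene.

The product `CC(C)/C=[C:3]1/[O:7][C:4](=O)[C@@H:6]1C(F)(F)F` holds a four-membered ring of three carbon atoms and one oxygen atom. In that ring O7 links C3 and C4, and C6 links C4 and C3. C3 keeps one double bond, the one to the carbon outside the ring that bears the hydrogen and the isopropyl group; this is the alkylidene unit of the product. C4 keeps its unlabelled oxygen as a carbonyl group, and with O7 beside it the ring carries the lactone. C6 now has four different neighbours, namely C3, C4, a hydrogen and the trifluoromethyl group, and it is drawn as a stereocentre. No bond inside the isopropyl group or the trifluoromethyl group changes in the step.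

How far a bond has come means the share that it has made of its change in Wiberg bond order between the path's two ends; energies are electronic, at B3LYP-D3(BJ)/def2-SVP, in the gas phase, counted from the complex of the two partners. The step has a barrier of 32.3 kcal/mol and a reaction energy of -23.9 kcal/mol. The saddle point in numbers: C6-C3 1.65 Å (bond order 0.71) and C4-O7 2.42 Å (bond order 0.16). At the saddle point the two forming bonds have come 44% of their way on the mean; its class, 251 steps computed alike, has a median of 33%, with eight of ten from 26% to 44%: this step lies at the upper edge of that span, within a point of its end. Of these steps the half with a reaction energy of -30.8 kcal/mol or under has its saddle points at a median of 28%, the other half at 39%: in this class the bonds have come less far at the saddle points of the more downhill steps; this step is of the less downhill half. Three classes computed alike, in the order of their median reaction energies, each with that median and with the median of how far the bonds have come at its saddle points: 118 steps of the kind a 1,3-dipolar cycloaddition of a nitrile oxide to an alkyne: -76.2 kcal/mol, 18%; this step's own class, 251 steps: -30.8 kcal/mol, 33%; 210 steps of the kind an electrocyclic ring opening of a cyclobutene: -9.5 kcal/mol, 45%. Of every 100 steps of this step's class 97 have the bond in C6-C3's place further along at the saddle point, 0 the one in C4-O7's place, and in 3 the two are level or no call can be made; in this step C6-C3 is the further along. On a next step of this step's class allow for 11 points to either side of the class's median: eight of ten or more of its steps lie within that; less far the more downhill that next step is.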